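The bonds to make and break are named by the labels in `Fc1ccccc1[C:4]([O:5][CH2:9][C:7]#[CH:2])=[CH2:3]>>Fc1ccccc1[C:4](=[O:5])[CH2:3][CH:2]=[C:7]=[CH2:9]`: C3-C2 has to form and O5-C9 has to break. The step drawn here, read from left to right, is a propargyl Claisen-type [3,3]-sigmatropic rearrangement to an allene. The starting material is an ether with two different carbon arms on O5. One arm is a vinyl unit: O5 is attached to C4, and C4 carries a terminal methylene, C3, through a double bond. The other arm is a propargyl unit: O5 is attached to the methylene carbon C9, C9 to C7, and C7 to the terminal alkyne carbon C2 through a triple bond. The one substituent on the reacting atoms is an aryl group on C4, a benzene ring with a fluorine on the ring carbon next to the one bonded to C4. C2, C3 and C9 carry hydrogens alone. The two carbons that have to join, C3 and C2, are the outer ends of the two arms. At the saddle point the reacting atoms form a ring of six atoms: C3, C4, O5, C9, C7 and C2. In the same step four other bonds change order. C4-O5 rises to a double bond and C3-C4 drops to a single bond. C7-C2 drops from a triple to a double bond, and C9-C7 rises to a double bond. The product holds a ketone and an allene in one chain: O5 is now a carbonyl oxygen on C4, C3 is a methylene joining C4 to C2, and C2, C7 and C9 make up the allene, with a terminal methylene at C9. Gas phase, electronic energies, barriers from the reactant at its lowest located minimum; the geometries come from B3LYP-D3(BJ)/def2-SVP. Between B3LYP/def2-SVP and B3LYP-D3(BJ)/def2-SVP this step's barrier moves by -2.8 kcal/mol: from 26.1 kcal/mol to 23.3 kcal/mol. Over 177 steps of the class, computed alike, that change has a median of -2.6 kcal/mol; its middle eight tenths run from -4.3 kcal/mol to -1.2 kcal/mol: this step lies inside that span. A next step of this class computed alike: its barrier at B3LYP/def2-SVP plus the class's median, give or take 1.7 kcal/mol, is what to expect at B3LYP-D3(BJ)/def2-SVP: it held in eight of ten or more of these steps. This step's own sum, 23.5 kcal/mol, misses its barrier at B3LYP-D3(BJ)/def2-SVP by 0.2 kcal/mol: within the allowance; taken as it is, the barrier at B3LYP/def2-SVP misses that at B3LYP-D3(BJ)/def2-SVP by 2.8 kcal/mol; this step is one of the 177 steps counted.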